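Start with what you can read off the drawings. In `C1CO[B:7]([CH3:3])O1` the boron B7 sits in a five-membered ring with two oxygens and carries a methyl group, whose carbon is C3. In `CO[CH2:3][B:7]1OCCO1` the ring is unchanged, and C3 carries a methoxy group in place of one hydrogen. The partner in both cases is the acid `C1CC1[C:5](=[O:6])[OH:1]`. Here is the methyl reaction as drawn: `C1CO[B:7]([CH3:3])O1.C1CC1[C:5](=[O:6])[OH:1]>>[CH4:3].C1CO[B:7]([O:6][C:5](C2CC2)=[O:1])O1`. B7-O6 forms and C3-H1 forms, while B7-C3 breaks and H1-O1 breaks. At the transition state the reacting atoms B7, O6, C5, O1, H1 and C3 form a ring of six atoms. Where, then, is the change? It sits on C3, a reacting atom.

What would you expect from the structures alone? The forecaster reasoned that C3 should carry partial negative charge as it leaves boron and takes H1. It expected the ether oxygen to stabilize that charge by induction. It also expected that oxygen to polarize the bond from boron to carbon. A second point of attraction for the incoming proton should help hold the acid in place. The forecaster concluded that the methoxymethyl member would have the lower barrier, and it guessed a clear margin.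

For the energies from here on, here the level is ωB97M-V/def2-TZVP//B3LYP-D3(BJ)/def2-SVP in the gas phase, energies are told in electronic energy and a barrier is measured from the separated molecules, save where something else is named. The blind forecast that the methoxymethyl member would have the lower barrier holds: the barrier in electronic energy above the separated molecules at ωB97M-V/def2-TZVP//B3LYP-D3(BJ)/def2-SVP in the gas phase for the methoxymethyl member, 23.3 kcal/mol, is lower than that for the methyl member, 25.2 kcal/mol. On the size of the gap, the blind forecast of 2.5 kcal/mol for the gap by which the methoxymethyl member would lie below the other, both barriers taken in electronic energy above the separated molecules at ωB97M-V/def2-TZVP//B3LYP-D3(BJ)/def2-SVP in the gas phase, came out 0.6 kcal/mol too large, which counts as a hit. In the calculation, the barrier in electronic energy above the separated molecules at ωB97M-V/def2-TZVP//B3LYP-D3(BJ)/def2-SVP in the gas phase of the methyl member lies 1.9 kcal/mol above that of the methoxymethyl member.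

Now you can open up each transition state. The group sits on C3. The bond to ask about is B7-C3. In the optimised structures, B7-C3 at the transition state of the methoxymethyl member, 1.88 Å, is longer than that bond at the transition state of the methyl member, 1.84 Å.

What about the rest? Keep one convention in mind: the bond orders are of Wiberg's kind, in the IAO basis, at B3LYP-D3(BJ)/def2-SVP. The two members are about the same in the B7-O6 distance, the C3-H1 distance, the H1-O1 distance, the mean share of their change in bond order that the four forming and breaking bonds have made and the synchronicity, all at the transition state. For the full set of distances, the methyl member shows lengths of 1.52 Å for B7-O6 and 1.36 Å for C3-H1 and 1.84 Å for B7-C3 and 1.28 Å for H1-O1 at the transition state of the methyl member. The methoxymethyl member shows lengths of 1.51 Å for B7-O6 and 1.36 Å for C3-H1 and 1.88 Å for B7-C3 and 1.27 Å for H1-O1 at the transition state of the methoxymethyl member.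

How far has each bond come within its own member? Take the methyl member: B7-O6 is further along than C3-H1 at the transition state of the methyl member, and B7-C3 and C3-H1 are about equally far along at the transition state of the methyl member. B7-O6 is further along than H1-O1 at the transition state of the methyl member. Now the other member: at the transition state of the methoxymethyl member, B7-O6 is further along than C3-H1, and H1-O1 and B7-C3 are about equally far along at the transition state of the methoxymethyl member. At the transition state of the methoxymethyl member, B7-O6 is further along than H1-O1. And where on the path do these saddle points stand? The transition state is central in both members.

Where does the step end? The reaction energy in electronic energy between the separate, relaxed molecules of the two sides at ωB97M-V/def2-TZVP//B3LYP-D3(BJ)/def2-SVP in the gas phase for the methyl member, -18.5 kcal/mol, is higher than that for the methoxymethyl member, -20.6 kcal/mol.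

What do the two barriers come to with the method that gave the geometries? The barrier in electronic energy above the separated molecules at B3LYP-D3(BJ)/def2-SVP in the gas phase for the methyl member, 21.0 kcal/mol, is higher than that for the methoxymethyl member, 18.8 kcal/mol.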